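Note to self: start from the ring of atoms in which the bonds change, and from the reaction that holds it: `C/[N:4]=[N+:6](\C)[N-:7]c1ccc(Br)cc1.Br[C:9]#[CH:2]>>C[N:4]1[N:6](C)[N:7](c2ccc(Br)cc2)[CH:2]=[C:9]1Br`.

The step drawn here, read from left to right, is a 1,3-dipolar cycloaddition of an azimine to an alkyne.

At the saddle point the reacting atoms form a ring of five atoms: N4, N6, N7, C2 and C9. Three of them belong to the azimine `C/[N:4]=[N+:6](\C)[N-:7]c1ccc(Br)cc1`, which is an open chain of three nitrogens. N4 stands at one end of the chain, carries a methyl group and is joined by a double bond to N6. N6 is the middle nitrogen; it carries the second methyl group and the formal positive charge. N7 stands at the other end, joined to N6 by a single bond; it carries the formal negative charge and a phenyl ring with a bromine para to the nitrogen. That aryl bromine stays outside the reacting atoms.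

The other two atoms belong to the alkyne `[CH:2]#[C:9]Br`. C9 carries a bromine, C2 carries a hydrogen, and C9-C2 is the triple bond.

Now the bond changes, as drawn. Two bonds form: N4-C9 and N7-C2. The methyl-bearing end of the azimine is thus tied to the bromine-bearing alkyne carbon, and the aryl-bearing end to the hydrogen-bearing carbon. N4-N6 drops to a single bond. C9-C2 drops to a double bond. N6-N7 is drawn as a single bond on both sides of the arrow. No bond breaks in the drawing.

The product `C[N:4]1[C:9](Br)=[CH:2][N:7](c2ccc(Br)cc2)[N:6]1C` holds a new ring closed by N4-C9 and N7-C2, with C9-C2 as its one double bond and no formal charge on N6 or N7. Each nitrogen of the ring keeps its methyl or aryl group, C9 bears the bromine, and C2 bears the hydrogen.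

B3LYP-D3(BJ)/def2-SVP for energies, geometries and harmonic frequencies alike, ideal gases at 298.15 K and 1 atm each; in this class two molecules meet at the saddle point, and barriers count from the separated molecules.

A Gibbs free energy of activation adds to the electronic barrier the changes in zero-point energy, thermal enthalpy and, times minus the temperature, entropy.

This reaction's barrier: 11.3 kcal/mol in electronic energy, 23.3 kcal/mol in free energy; the correction is +12.0 kcal/mol.

Two molecules become one unit at the saddle point, so free motion turns into vibration: the entropy term alone comes to +11.9 kcal/mol.

338 reactions of the class are counted: their median correction is +13.7 kcal/mol, and four of five run from +12.1 kcal/mol to +14.7 kcal/mol; here it lies under that range.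

What to try on a further reaction of the class: add 13.7 kcal/mol, allow a margin of 1.6 kcal/mol; at least four cases in five stayed inside that.

This reaction's own sum, 25.0 kcal/mol, misses the computed 23.3 kcal/mol by 1.7 kcal/mol: outside the margin.

How often such an estimate holds was counted on some computed cases of the class; for further cases it may hold less often.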